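`CO[C:3]([O:7][CH2:8][C:9]([Si](C)(C)C)=[CH2:4])=[S:2]`

Bonds to make and break: S2-C4 and O7-C8, read off `CO[C:3]([O:7][CH2:8][C:9]([Si](C)(C)C)=[CH2:4])=[S:2]>>CO[C:3](=[O:7])[S:2][CH2:4][C:9]([Si](C)(C)C)=[CH2:8]`. As drawn, from left to right, this step is a [3,3] rearrangement of an O-allylic thiono compound to the S-allylic thiolo compound, drawn as one step.

The reactant, `[CH2:4]=[C:9]([CH2:8][O:7][C:3](=[S:2])OC)[Si](C)(C)C`, is a thionocarbonate: C3 carries a methoxy group, a double bond to S2 and a single bond to O7. O7 is joined to the methylene carbon C8, C8 is joined to C9, and C9 bears a trimethylsilyl group and a double bond to the terminal methylene carbon C4. C8 and C4 each carry two hydrogens, and C9, the carbon between them, has no hydrogen. Around C3, S2-C3 drops to a single bond and C3-O7 rises to a double bond. Around C9, C9-C4 drops to a single bond and C8-C9 rises to a double bond. The product, `[CH2:8]=[C:9]([CH2:4][S:2][C:3](=[O:7])OC)[Si](C)(C)C`, is an isomer of the reactant, a thiolocarbonate in which C4 is a methylene carbon between S2 and C9, and C8 is the terminal methylene carbon.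

Every structure stays as optimised in the gas phase; a solvent model changes the energy alone; every barrier here is an electronic energy at B3LYP-D3(BJ)/def2-SVP; each barrier stands above the reactant at its lowest located minimum. This step's barrier stands at 25.9 kcal/mol in the gas phase and at 23.8 kcal/mol in a conductor-like polarizable continuum model of acetonitrile; that makes a shift of -2.1 kcal/mol. Looking at all 367 counted steps of this class, the median of the shifts is -1.6 kcal/mol, and -2.5 kcal/mol to -0.5 kcal/mol is the span of eight in ten; this step belongs to those counted and lies within that span. Where a further step of this class comes in, the class's rule gives that step's barrier in the conductor-like model of acetonitrile as the one in the gas phase less 1.6 kcal/mol; the margin on that is 1.1 kcal/mol (so far does the span reach from its median); the margin speaks of the shift alone and leaves open whether the continuum model is right; more than half of the median shift is margin here (1.1 kcal/mol of 1.6 kcal/mol): the direction carries to a further step, the size much less so. Taking this step as the case, 25.9 kcal/mol less 1.6 kcal/mol is 24.3 kcal/mol, and the calculation in the conductor-like model of acetonitrile has 23.8 kcal/mol, and that leaves 0.5 kcal/mol, inside the margin; with nothing taken off the gap would be 2.1 kcal/mol.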